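How high is the barrier of this step, and how far does the number differ from one level of theory to another?

Let us begin with the ring of atoms in which the bonds change, a ring of five reacting atoms at the saddle point, and read those atoms off the step as drawn: `c1ccc([N+:5](=[CH2:8])[O-:6])cc1.CC(=O)[C:2](C)=[CH2:4]>>CC(=O)[C@:2]1(C)[CH2:8][N:5](c2ccccc2)[O:6][CH2:4]1`. Three of them, C8, N5 and O6, belong to `[CH2:8]=[N+:5]([O-:6])c1ccccc1`, with a phenyl group on N5. The other two, C2 and C4, belong to `[CH2:4]=[C:2](C)C(C)=O`, where C2 carries a methyl group and an acetyl group. Two bonds form, C8-C2 and O6-C4. C8-N5 drops to a single bond, and C2-C4 drops to a single bond. The formal charges on N5 and O6 are gone in the product, `CC(=O)[C@@]1(C)CON(c2ccccc2)C1`. The step drawn here, read from left to right, is a 1,3-dipolar cycloaddition of a nitrone to an alkene. The saddle point is exo, and in it the carbonyl of the acetyl group is s-trans to the reacting C2-C4 double bond.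

The saddle point and the minima on both sides were optimised at B3LYP-D3(BJ)/def2-SVP, and every other level below is a single point on those geometries. Two questions are open. How high is the barrier at the geometry's own level? And what do the other levels give on the same geometries?

Unless something else is named, an energy here is an electronic energy at B3LYP-D3(BJ)/def2-SVP in the gas phase and a barrier is counted from the separated molecules. For the climb to the saddle point, the calculation gives a 2.1 kcal/mol barrier at B3LYP-D3(BJ)/def2-SVP in the gas phase, in electronic energy, above the separated molecules. Between the two ends of the step stands a reaction energy of -32.1 kcal/mol at B3LYP-D3(BJ)/def2-SVP in the gas phase, in electronic energy, between the separate, relaxed molecules of the two sides.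

Now let us change the basis set and keep the geometries. On those same geometries, the next level yields a 6.8 kcal/mol barrier at B3LYP-D3(BJ)/def2-TZVP//B3LYP-D3(BJ)/def2-SVP in the gas phase, in electronic energy, above the separated molecules. The two ends of the step now lie apart by a reaction energy of -24.3 kcal/mol at B3LYP-D3(BJ)/def2-TZVP//B3LYP-D3(BJ)/def2-SVP in the gas phase, in electronic energy, between the separate, relaxed molecules of the two sides. As for the shift, in electronic energy in the gas phase, the change from B3LYP-D3(BJ)/def2-SVP to B3LYP-D3(BJ)/def2-TZVP//B3LYP-D3(BJ)/def2-SVP raises the barrier, counted from the separated molecules, by 4.7 kcal/mol.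

Next we go from one functional to another on that same basis set. The first of these levels has a 4.8 kcal/mol barrier at PBE0-D3(BJ)/def2-TZVP//B3LYP-D3(BJ)/def2-SVP in the gas phase, in electronic energy, above the separated molecules. For the whole step it has a reaction energy of -34.1 kcal/mol at PBE0-D3(BJ)/def2-TZVP//B3LYP-D3(BJ)/def2-SVP in the gas phase, in electronic energy, between the separate, relaxed molecules of the two sides. Here, in electronic energy in the gas phase, the change from B3LYP-D3(BJ)/def2-SVP to PBE0-D3(BJ)/def2-TZVP//B3LYP-D3(BJ)/def2-SVP raises the barrier, counted from the separated molecules, by 2.7 kcal/mol.

Another level brings an 8.1 kcal/mol barrier at M06-2X/def2-TZVP//B3LYP-D3(BJ)/def2-SVP in the gas phase, in electronic energy, above the separated molecules. The step as a whole comes to a reaction energy of -34.2 kcal/mol at M06-2X/def2-TZVP//B3LYP-D3(BJ)/def2-SVP in the gas phase, in electronic energy, between the separate, relaxed molecules of the two sides. For this one, in electronic energy in the gas phase, the change from B3LYP-D3(BJ)/def2-SVP to M06-2X/def2-TZVP//B3LYP-D3(BJ)/def2-SVP raises the barrier, counted from the separated molecules, by 6.0 kcal/mol.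

The third of them brings a 9.4 kcal/mol barrier at ωB97X-D/def2-TZVP//B3LYP-D3(BJ)/def2-SVP in the gas phase, in electronic energy, above the separated molecules. Across the step it has a reaction energy of -32.6 kcal/mol at ωB97X-D/def2-TZVP//B3LYP-D3(BJ)/def2-SVP in the gas phase, in electronic energy, between the separate, relaxed molecules of the two sides. The shift reads the same way round: in electronic energy in the gas phase, the change from B3LYP-D3(BJ)/def2-SVP to ωB97X-D/def2-TZVP//B3LYP-D3(BJ)/def2-SVP raises the barrier, counted from the separated molecules, by 7.3 kcal/mol.

One level remains, and it returns to the basis set of the geometry. The step as a whole now has a reaction energy of -40.2 kcal/mol at PBE0-D3(BJ)/def2-SVP//B3LYP-D3(BJ)/def2-SVP in the gas phase, in electronic energy, between the separate, relaxed molecules of the two sides. On the barrier, in electronic energy in the gas phase, the change from B3LYP-D3(BJ)/def2-SVP to PBE0-D3(BJ)/def2-SVP//B3LYP-D3(BJ)/def2-SVP lowers the barrier, counted from the separated molecules, by 1.5 kcal/mol. Two starting points come into view here, and the calculation gives a 0.6 kcal/mol barrier at PBE0-D3(BJ)/def2-SVP//B3LYP-D3(BJ)/def2-SVP in the gas phase, in electronic energy, above the separated molecules and a 10.6 kcal/mol barrier at PBE0-D3(BJ)/def2-SVP//B3LYP-D3(BJ)/def2-SVP in the gas phase, in electronic energy, above the complex of the two partners. The depth of the complex is no sharp number here: in a double-zeta basis close partners borrow each other's basis functions, and that lowers both the complex and the transition state by a few kcal/mol against the separated molecules.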